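`C[Si](C)(C)[CH:1]=[N+:5]=[N-:6].C[C:3]#[C:7]c1ncco1`

Let us start with what hangs on the reacting atoms. The diazo carbon C1 carries a trimethylsilyl group and one hydrogen, and it is joined to N5, which is joined to the terminal N6; the alkyne carries a methyl group on C3 and an oxazole ring on C7: `C[Si](C)(C)[CH:1]=[N+:5]=[N-:6].C[C:3]#[C:7]c1ncco1>>C[Si](C)(C)[C@@H:1]1[N:5]=[N:6][C:3](C)=[C:7]1c1ncco1`.

Reading across the arrow, C1-C7 forms and N6-C3 forms, so a ring of five atoms closes: C1, N5, N6, C3, C7. C1-N5 drops to a single bond, and C7-C3 drops to a double bond. The step drawn here, read from left to right, is a 1,3-dipolar cycloaddition of a diazo compound to an alkyne.

What would one expect from these structures alone? The forecaster reasoned, mistakenly, that the oxazole ring should leave C7 the electron-poorer end of the triple bond; with this acceptor ring on C7, the electron-poorer end is the far carbon, C3. It reasoned that the silyl group should make C1 more nucleophilic (probably a mistake, since a silyl group tends to make a diazo carbon somewhat less so) and lower the barrier a little. It expected the same group to add some resistance as C1 approached C7. The forecaster argued that an internal alkyne should be a slower partner than a terminal one, since the triple bond would have to bend more. Turning to the far end of the path, the forecaster reasoned that two new sigma bonds in place of two pi bonds should give a negative reaction energy. The forecaster thought that the saturated carbon in the new ring should temper that gain.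

Before any number goes on the board, we fix one convention: unless the sentence names something else, read every energy as electronic energy at ωB97M-V/def2-TZVP on geometries from B3LYP-D3(BJ)/def2-SVP in the gas phase and every barrier as measured from the complex of the two partners.

The calculation arrives at a barrier that comes to 19.1 kcal/mol above the complex of the two partners, in electronic energy at ωB97M-V/def2-TZVP//B3LYP-D3(BJ)/def2-SVP in the gas phase. The blind forecast of 18.0 kcal/mol for the barrier in electronic energy above the complex of the two partners at ωB97M-V/def2-TZVP//B3LYP-D3(BJ)/def2-SVP in the gas phase was 1.1 kcal/mol too low, which counts as a hit.

Now we walk through the kinds of energy, starting from that bare electronic value. The barrier, counted from the complex of the two partners, moves by 0.4 kcal/mol when electronic energy with zero-point energy takes the place of electronic energy at B3LYP-D3(BJ)/def2-SVP in the gas phase: the two values count as about the same. Next, the barrier, counted from the complex of the two partners, moves by 0.7 kcal/mol when enthalpy takes the place of electronic energy at B3LYP-D3(BJ)/def2-SVP in the gas phase: the two values count as about the same.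

The free energy of activation is the difference in Gibbs free energy between the transition state and its starting point, with the thermal and entropy terms counted in.

With every vibration kept harmonic, we reach a barrier that comes to 22.6 kcal/mol above the complex of the two partners, in free energy (harmonic, 1 atm) at ωB97M-V/def2-TZVP//B3LYP-D3(BJ)/def2-SVP in the gas phase. Treating the low modes after Grimme brings us to a barrier that comes to 21.1 kcal/mol above the complex of the two partners, in free energy (low modes after Grimme, 1 atm) at ωB97M-V/def2-TZVP//B3LYP-D3(BJ)/def2-SVP in the gas phase. Passing to the molar standard state with those low modes, we have a barrier that comes to 21.1 kcal/mol above the complex of the two partners, in free energy (low modes after Grimme, 1 M) at ωB97M-V/def2-TZVP//B3LYP-D3(BJ)/def2-SVP in the gas phase. The harmonic treatment in that standard state gives a barrier that comes to 22.6 kcal/mol above the complex of the two partners, in free energy (harmonic, 1 M) at ωB97M-V/def2-TZVP//B3LYP-D3(BJ)/def2-SVP in the gas phase.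

Now we look at where the step leads. We also have a reaction energy of -51.1 kcal/mol between the minima at the two ends of the path, in electronic energy at B3LYP-D3(BJ)/def2-SVP in the gas phase. The step ends in a reaction energy of -55.4 kcal/mol between the minima at the two ends of the path, in electronic energy at ωB97M-V/def2-TZVP//B3LYP-D3(BJ)/def2-SVP in the gas phase. The blind forecast of -40.0 kcal/mol for the reaction energy in electronic energy between the minima at the two ends of the path at ωB97M-V/def2-TZVP//B3LYP-D3(BJ)/def2-SVP in the gas phase was 15.4 kcal/mol too high.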